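Which bonds have to change in `COc1ccc([C:2]2=[CH:5][C@H:7](C)[S:4](=O)(=O)[CH2:1]2)cc1>>COc1ccc([C:2](/[CH:5]=[CH:7]/C)=[CH2:1])cc1.O=[S:4]=O`, and how high is the barrier of this step?

Two bonds have to break, and no new pair of atoms gets joined: C7-S4 breaks and C1-S4 breaks. Read that off the reactant, `COc1ccc([C:2]2=[CH:5][C@H:7](C)[S:4](=O)(=O)[CH2:1]2)cc1`. Its ring has five atoms, C2, C5, C7, S4 and C1, and it closes through the bond from C1 to C2. S4 carries two oxygen atoms and is joined to C7 and C1, so both of its ring bonds are the ones that go. C7 bears a methyl group and one hydrogen, with a defined configuration as drawn. C1 is a methylene group. C5 bears one hydrogen and is doubly bonded to C2, and C2 carries the aryl ring, which has a methoxy group para to the point of attachment.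

With S4 gone, the carbons C1, C2, C5 and C7 make an open chain, and the bonding along it has to rearrange. C5-C2 drops to a single bond. C7-C5 rises to a double bond. C2-C1 rises to a double bond. Each of C1 and C7 gives up its bond to sulfur and takes a second bond to its carbon neighbour, while C2 and C5 keep one bond between them. S4 leaves with both oxygen atoms as `O=S=O`, and the carbon chain is the diene `[CH2:1]=[C:2](/[CH:5]=[CH:7]/C)c1ccc(OC)cc1`. In the diene, C1 is a terminal methylene group, C2 still bears the aryl ring, and C7 carries the methyl group, drawn trans to C2. The aryl ring and its methoxy group take no part in the bonds that change. The question now is how high the barrier of this step stands.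

Energies are electronic, at B3LYP-D3(BJ)/def2-SVP; the barrier is counted from the minimum at the reactant end of the path; each number in a solvent rests on single points at the gas-phase geometries and is set against the gas phase; 0.5 kcal/mol or less counts as about the same. The path in question starts at the closed ring and ends at the open diene, with S4 parted from both C1 and C7. For this step the calculation finds a barrier of 19.6 kcal/mol in the gas phase. The conductor-like model raises the barrier by 0.2 kcal/mol in acetonitrile and raises it by 0.2 kcal/mol in toluene: both count as about the same as in the gas phase. SMD raises the barrier by 0.4 kcal/mol in acetonitrile and raises it by 0.2 kcal/mol in toluene: both count as about the same as in the gas phase. Which of the two continuum models is used, the conductor-like one or SMD, moves the barrier by no more than 0.5 kcal/mol for either solvent. Charges are IAO charges. The labelled atoms are C1, C2, C5, C7 and S4, the atoms of the ring as drawn in the reactant, and at them C7-S4 breaks, C1-S4 breaks, C7-C5 rises to a double bond, C2-C1 rises to a double bond and C5-C2 drops to a single bond. At the transition state the labelled atoms bear 0.57 e less charge, signs aside, than at the reactant end of the path. Take 100 steps computed alike whose labelled atoms bear over 0.10 e less charge, signs aside, at the transition state: acetonitrile in the conductor-like model lowers the barrier in 31 of them, leaves it about the same in 36 and raises it in 33; this step is among the 36 with about the same barrier; in SMD acetonitrile leaves this step's barrier about the same. With the geometries unchanged, a better level, ωB97M-V/def2-TZVP, gives this step a gas-phase barrier of 32.5 kcal/mol.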